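`[H]/N=[C:4](\C)[NH2:1].N[CH:5]=[O:3]`

Let us start with the bonds. N1-C5 forms and C4-O3 forms, while C4-N1 breaks, and C5-O3 drops to a single bond. You can read all of this off the labelled reaction `[H]/N=[C:4](\C)[NH2:1].N[CH:5]=[O:3]>>[H]/N=[C:4](\C)[O:3][CH:5](N)[NH2:1]`.

Who are the players? The amidine `[H]/N=[C:4](\C)[NH2:1]` carries the amino nitrogen N1 on its carbon C4. The amide `N[CH:5]=[O:3]` brings the carbonyl pair C5 and O3. In the product `[H]/N=[C:4](\C)[O:3][CH:5](N)[NH2:1]` the oxygen O3 stands between C4 and C5, and N1 now sits on C5 beside the nitrogen that was already there. The amino group has changed its carbon, and the oxygen has taken its old place.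

What shape does the saddle point have? The reacting atoms N1, C5, O3 and C4 form a ring of four atoms at the transition state.

Now you can put the questions that the drawing leaves open. How high is the barrier of such a step? And how far does the number depend on the level that is named with it?

A convention comes before any energy: the level is B3LYP-D3(BJ)/def2-SVP in the gas phase and the energies are given in electronic energy, unless something else is named; a barrier is counted from the separated molecules.

Begin with the geometry's own level, where the search for the saddle point ends with a barrier in electronic energy above the separated molecules at B3LYP-D3(BJ)/def2-SVP in the gas phase that comes to 54.1 kcal/mol.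

Now for the other levels, each as a single point. The next one in line yields a barrier in electronic energy above the separated molecules at B3LYP/def2-SVP//B3LYP-D3(BJ)/def2-SVP in the gas phase that comes to 58.8 kcal/mol.

What separates these two numbers? You have it directly: at B3LYP-D3(BJ)/def2-SVP, in electronic energy, the D3(BJ) dispersion term lowers the barrier, counted from the separated molecules, by 4.7 kcal/mol.

Then turn to the remaining level, again as a single point, and you find a barrier in electronic energy above the separated molecules at ωB97M-V/def2-TZVP//B3LYP-D3(BJ)/def2-SVP in the gas phase that comes to 52.8 kcal/mol.

And the shift against the geometry's own level? Here is the answer: in electronic energy in the gas phase, the change from B3LYP-D3(BJ)/def2-SVP to ωB97M-V/def2-TZVP//B3LYP-D3(BJ)/def2-SVP lowers the barrier, counted from the separated molecules, by 1.3 kcal/mol.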